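`OC[C:9](/[CH:7]=[CH:1]\[CH:8]=[CH2:5])=[CH2:2]>>OC[C:9]1=[CH:7][CH:1]=[CH:8][CH2:5][CH2:2]1`

`Br[C:9](/[CH:7]=[CH:1]\[CH:8]=[CH2:5])=[CH2:2]>>Br[C:9]1=[CH:7][CH:1]=[CH:8][CH2:5][CH2:2]1`

The two reactions shown share their class: either one, taken from left to right as drawn, is a 6 pi electrocyclic ring closure.

One change between the two structures: C9 carries a hydroxymethyl group in the hydroxymethyl member and a bromine atom in the bromo member. Left-hand side of each member: an open chain of six carbons with three double bonds and methylene ends at C2 and C5. Right-hand side of each member: a six-membered carbon ring with the group still attached. New on the right is the C5-C2 bond, which forms and closes the ring. C7-C9 rises to a double bond, and so does C8-C1. C9-C2 drops to a single bond, as do C1-C7 and C5-C8. The changed group stands on C9 on each side: right on an atom whose bonds change, and next to C2, one end of the new bond.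

The level B3LYP-D3(BJ)/def2-SVP and the gas phase are common to the four reaction energies; for both members the reaction energy is taken between the reactant and the product, each at its lowest located minimum, right-hand side less left-hand side; the same structures, optimised at B3LYP-D3(BJ)/def2-SVP, are used for both kinds of energy, and the harmonic frequencies come from that level; lower means further towards the negative; at 1.0 kcal/mol or less apart, two reaction energies are too close to call; in the free energies the temperature is 298.15 K and each molecule is an ideal gas at 1 atm.

Taken in electronic energy, the reaction energy is -20.1 kcal/mol in the hydroxymethyl member's case and -21.2 kcal/mol in the bromo member's; the two differ by 1.1 kcal/mol, with the bromo member the lower.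

In free energy the hydroxymethyl member shows a reaction energy of -17.5 kcal/mol, the bromo member one of -17.6 kcal/mol, 0.1 kcal/mol from each other: no lower member is named.

The bromo member's reaction energy less the hydroxymethyl member's equals the energy of an exchange on paper, in which the bromo member's reaction runs forwards and the hydroxymethyl member's backwards.

As the kind of energy changes, the hydroxymethyl member's reaction energy shifts by +2.6 kcal/mol, the bromo member's by +3.6 kcal/mol; the difference reads -1.1 kcal/mol in electronic energy and -0.1 kcal/mol in free energy and so changes by 1.0 kcal/mol.

Within the class (146 counted pairs from 97 reactions), a pair's difference changes by a median of 0.2 kcal/mol, against 3.2 kcal/mol for a reaction energy alone, both as sizes; in eight pairs out of ten the change is 0.7 kcal/mol or less; a lower member is named in electronic energy in 101 pairs; in free energy that member stays lower in 84, gives way in none, and the call is too close in 17; the pairs counted for the class include this pair.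

For a pair of the class that was not counted, take the difference in free energy to be its value in electronic energy: within 0.7 kcal/mol of that value eight times out of ten; of the 101 ranked pairs the ranking survives in 84; single reaction energies are shifted at least twice as much, 3.2 kcal/mol against 0.2 kcal/mol in the median; the counts compare one setting with the other and give no verdict on the harmonic treatment.

Held against that rule, this pair's difference changes by 1.0 kcal/mol, outside the rule's 0.7 kcal/mol; and a ranking is possible in electronic energy (the bromo member lower) but not in free energy.

How often such an estimate holds was counted on some computed cases of the class; for further cases it may hold less often.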